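In `C/[CH:6]=[CH:8]/[CH2:1][SiH2:3]C1CCCC1>>C[C@H:6]([CH:8]=[CH2:1])[SiH2:3]C1CCCC1`, Si3-C6 has to form and Si3-C1 has to break. As drawn, from left to right, this step is a 1,3-silyl shift of an allylsilane. The reactant is built on an open chain of four carbons with a silicon at one end: from the methyl end it runs methyl carbon, C6, C8, C1, then Si3. C6 and C8 share the double bond, drawn trans, with the methyl group on C6 and C1 on C8 as the two groups across it. C6 bears that methyl group and one hydrogen, and C8 bears one hydrogen. C1 is a methylene carbon between C8 and Si3. Besides C1, Si3 bears two hydrogens and a cyclopentyl group. That group is a saturated ring of five carbons, attached through one ring carbon. Its bonds are the same on both sides of the arrow, as are the bond from silicon to the ring and the two hydrogens on silicon. The reactant as drawn has no stereocentre. Along the chain, C1-C8 rises to a double bond and C8-C6 drops to a single bond, in the same step as the two changes at Si3. In the product, C6 bears Si3, the methyl group, one hydrogen and C8: four different groups, making it a stereocentre, drawn with one configuration. C1 is now a methylene end, doubly bonded to C8. Gas phase, electronic energies, barriers from the reactant at its lowest located minimum; the geometries come from B3LYP-D3(BJ)/def2-SVP. This step's barrier is 45.7 kcal/mol at M06-2X/def2-TZVP and 47.1 kcal/mol at ωB97M-V/def2-TZVP: it moves by +1.4 kcal/mol. The class's own record, 138 steps computed alike: a median move of +1.5 kcal/mol, eight of ten from +1.1 kcal/mol to +2.0 kcal/mol: this step lies inside that span. In eight of ten or more of these steps the class's median, added to the barrier at M06-2X/def2-TZVP, gave the barrier at ωB97M-V/def2-TZVP to within 0.5 kcal/mol: on a next step of the class computed alike allow for that much. This step's own sum, 47.2 kcal/mol, misses its barrier at ωB97M-V/def2-TZVP by 0.1 kcal/mol: within the allowance; taken as it is, the barrier at M06-2X/def2-TZVP misses that at ωB97M-V/def2-TZVP by 1.4 kcal/mol; this step is one of the 138 steps counted.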